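A: The forecaster saw only the drawn structures, the list of bonds that change, and the method and medium asked for. It saw no geometry and no energy of the saddle point.

B: Then let us read the same drawing. What is there?

A: The reactant is `CC(C)CC(C)(N)C=O`, with labels `CC(N)([CH:4]=[O:3])[CH2:5][CH:2](C)[CH3:7]`. An aldehyde group, C4 and O3, stands on a carbon that bears a methyl group and an amino group. The same carbon carries the methylene C5, which is bonded to C2, and C2 bears the methyl carbon C7 with H7.

B: And the products?

A: There are two, `CC1(N)[CH2:5][CH:4]1[OH:3]` and `[CH2:7]=[CH:2]C`. C5-C4 forms and closes a small carbon ring. O3-H7 forms. C2-C5 breaks, and C7-H7 breaks. C2-C7 rises to a double bond, and C4-O3 drops to a single bond. The six reacting atoms make a ring at the transition state.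

B: How did the forecaster reason toward the barrier?

A: The forecaster reasoned that breaking a single bond between two saturated carbons would be costly. It reasoned that the hydrogen would have to come from an unactivated methyl group. It expected the cost of the small ring to be partly built into the transition state. The forecaster thought that the amino group would offer no real help, and that the carbonyl group would help only by accepting the hydrogen on oxygen. From these points it expected a high barrier.

B: And the geometry?

A: The forecaster expected C5-C4 to be long at the transition state, since it thought that closures of such small rings would keep the new bond away from its final length. It expected H7 to sit roughly between C7 and O3, with O3-H7 partly formed. The forecaster reasoned that breaking and forming would progress jointly, and that neither the ring closure nor the hydrogen transfer would be advanced, so it expected a central transition state.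

B: Now the saddle point itself. What lengths does the calculation give?

A: The calculation gives lengths of 1.84 Å for C5-C4 and 1.38 Å for O3-H7 and 2.49 Å for C2-C5 and 1.24 Å for C7-H7 at the transition state.

B: Before you speak of bond orders, what do they mean here?

A: A word on definitions: the charges are IAO charges and the bond orders are of Wiberg's kind, in the IAO basis, at B3LYP-D3(BJ)/def2-SVP on the data set's geometries. On the two forming bonds, the bond order of C5-C4 at the transition state, 0.56, is larger than that of O3-H7, 0.30. On the two breaking bonds, the bond order of C2-C5 at the transition state, 0.31, is smaller than that of C7-H7, 0.58.

B: How far has each bond changed?

A: For the carbon skeleton, C5-C4 has made 58% of its change in bond order at the transition state, and C2-C5 has made 69% of its change in bond order. For the hydrogen, O3-H7 has made 35% of its change in bond order, and C7-H7 has made 40% of its change in bond order. Over all four, on average the four forming and breaking bonds stand at 50% of their change in bond order.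

B: Then the energies. By which convention?

A: The convention is this: the level is B3LYP-D3/TZVP in the gas phase and the energies are given in electronic energy, unless something else is named; a barrier is counted from the reactant as the data set optimised it on its own. Bond orders and charges are ours, at B3LYP-D3(BJ)/def2-SVP on the geometries of the RGD1 data set; the energies are that set's own, at B3LYP-D3/TZVP; the set assigned the saddle point to this reaction with a trained classifier, and it reports no path followed from it at a DFT level. The calculation gives a barrier of 80.1 kcal/mol in electronic energy at B3LYP-D3/TZVP in the gas phase (above the reactant as the data set optimised it on its own).

B: And the two sides against each other?

A: The calculation gives a reaction energy of 39.3 kcal/mol in electronic energy at B3LYP-D3/TZVP in the gas phase (between the molecules of the two sides, each as the data set optimised it on its own). For the back reaction it gives a reverse barrier of 40.8 kcal/mol in electronic energy at B3LYP-D3/TZVP in the gas phase (above the separate products, each as the data set optimised it on its own).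

B: Take the forecast item by item. The ring-closing bond?

A: On C5-C4: the blind forecast of 2.05 Å for C5-C4 at the transition state is 0.21 Å longer than the calculated value.

B: The bond from oxygen to hydrogen?

A: On O3-H7: the forecast of 1.35 Å for O3-H7 is 0.03 Å shorter than the calculated value and counts as a hit.

B: The position of the transition state?

A: On the position: the blind forecast that the transition state would be central holds: the transition state is central.

B: And the height?

A: On the barrier: the blind forecast of 58.0 kcal/mol for the barrier in electronic energy at B3LYP-D3/TZVP in the gas phase (above the reactant as the data set optimised it on its own) lies 22.1 kcal/mol under the calculated value.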